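The drawing `O=C/[CH:2]=[CH:8]/[CH:4]=[CH:6]/CCCC[CH:7]=[CH2:1]>>O=C[C@@H:2]1[CH2:1][C@@H:7]2CCCC[C@@H:6]2[CH:4]=[CH:8]1` places an aldehyde group on C2, at one end of a conjugated run of carbons C2, C8, C4 and C6. C8 and C4 bear only hydrogen. At the other end of the run, C6 carries a saturated tether of four carbons that joins it to C7, and C7-C1 is a terminal double bond with a methylene end at C1. As drawn, from left to right, this step is an intramolecular Diels-Alder reaction. Two bonds form, C6-C7 and C2-C1. C4-C8 rises to a double bond, and C6-C4, C8-C2 and C7-C1 each drop to a single bond. The product `O=C[C@H:2]1[CH:8]=[CH:4][C@H:6]2CCCC[C@H:7]2[CH2:1]1` has two fused six-membered rings, and the aldehyde group stays on C2. The saddle point in question has a cis ring fusion and an s-trans carbonyl group on C2.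

The forecaster reasoned that the aldehyde group would lower the diene orbitals and that this electron-poor diene would be mismatched with an unactivated alkene. That mismatch should raise the barrier, and the forecaster thought the tether would pre-organize the partners and remove the translational penalty of an intermolecular event. The forecaster judged that the fold toward the cis fusion would be easy for a four-carbon tether. The forecaster argued that trading two pi bonds for two sigma bonds would be strongly exothermic. It reasoned that the lost conjugation between aldehyde and diene and the cis-fused bicycle would offset part of that gain.

Energies are given in electronic energy at ωB97M-V/def2-TZVP//B3LYP-D3(BJ)/def2-SVP in the gas phase and a barrier is counted from the reactant at its lowest located minimum, unless something else is named. The calculation arrives at a barrier of 24.9 kcal/mol in electronic energy above the reactant at its lowest located minimum at ωB97M-V/def2-TZVP//B3LYP-D3(BJ)/def2-SVP in the gas phase. On the height of this saddle point, the blind forecast of 27.0 kcal/mol for the barrier in electronic energy above the reactant at its lowest located minimum at ωB97M-V/def2-TZVP//B3LYP-D3(BJ)/def2-SVP in the gas phase lies 2.1 kcal/mol over the calculated value.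

The same structures can be carried through other levels of theory. Across them, keeping the structures of the saddle point and of the minima on both sides as B3LYP-D3(BJ)/def2-SVP gave them, the barrier in electronic energy above the reactant at its lowest located minimum in the gas phase is 19.6 kcal/mol at B3LYP-D3(BJ)/def2-SVP, 28.0 kcal/mol at B3LYP/6-31G(d), 19.9 kcal/mol at B3LYP-D3(BJ)/6-31G(d), 17.5 kcal/mol at PBE0-D3(BJ)/def2-SVP and 24.9 kcal/mol at ωB97M-V/def2-TZVP. Three comparisons take the geometry level as their reference. Set against B3LYP-D3(BJ)/def2-SVP, B3LYP/6-31G(d)//B3LYP-D3(BJ)/def2-SVP raises the barrier, counted from the reactant at its lowest located minimum, by 8.4 kcal/mol; both barriers are in electronic energy in the gas phase. In the second comparison, set against B3LYP-D3(BJ)/def2-SVP, B3LYP-D3(BJ)/6-31G(d)//B3LYP-D3(BJ)/def2-SVP moves the barrier, counted from the reactant at its lowest located minimum, by 0.3 kcal/mol: the two values count as about the same; both barriers are in electronic energy in the gas phase. In the third, set against B3LYP-D3(BJ)/def2-SVP, PBE0-D3(BJ)/def2-SVP//B3LYP-D3(BJ)/def2-SVP lowers the barrier, counted from the reactant at its lowest located minimum, by 2.1 kcal/mol; both barriers are in electronic energy in the gas phase.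

Continuum media come last. The barrier, counted from the reactant at its lowest located minimum, moves by 0.5 kcal/mol on the way from the gas phase into a conductor-like polarizable continuum model of toluene, at B3LYP-D3(BJ)/def2-SVP, in electronic energy: the two values count as about the same. A second model of that medium gives its own figure: the barrier, counted from the reactant at its lowest located minimum, moves by 0.7 kcal/mol on the way from the gas phase into the SMD (solvation model based on density) continuum model of toluene, at B3LYP-D3(BJ)/def2-SVP, in electronic energy: the two values count as about the same. A further medium completes the set: the barrier, counted from the reactant at its lowest located minimum, moves by 1.0 kcal/mol on the way from the gas phase into a conductor-like polarizable continuum model of acetonitrile, at B3LYP-D3(BJ)/def2-SVP, in electronic energy: the two values count as about the same.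

The path ends with a reaction energy of -38.6 kcal/mol in electronic energy between the minima at the two ends of the path at ωB97M-V/def2-TZVP//B3LYP-D3(BJ)/def2-SVP in the gas phase. The same path carries a reaction energy of -33.6 kcal/mol in electronic energy between the minima at the two ends of the path at B3LYP-D3(BJ)/def2-SVP in the gas phase. The step comes to a reaction energy of -38.0 kcal/mol in electronic energy between the reactant and the product, each at its lowest located minimum at ωB97M-V/def2-TZVP//B3LYP-D3(BJ)/def2-SVP in the gas phase. The blind forecast of -33.0 kcal/mol for the reaction energy in electronic energy between the reactant and the product, each at its lowest located minimum at ωB97M-V/def2-TZVP//B3LYP-D3(BJ)/def2-SVP in the gas phase lies 5.0 kcal/mol over the calculated value.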